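Which bonds change in the step `COC(OC)[C@@H:4](C)[OH:6].C[CH:5]=[O:9]>>COC(OC)[C:4](C)=[O:6].C[CH2:5][OH:9]`, and how high is its barrier?

The carbinol carbon C4 of `COC(OC)[C@@H:4](C)[OH:6]` bears the hydrogen H4, a hydroxyl group with O6 and H6, a methyl group and a dimethoxymethyl group, whose carbon holds two methoxy oxygens. As drawn, C4 is a stereocentre. In `C[CH:5]=[O:9]`, the carbonyl carbon C5 bears one hydrogen and a methyl group and is double-bonded to O9.

The step drawn here, read from left to right, is an uncatalysed transfer of two hydrogens from an alcohol to a carbonyl group.

H4-C4 breaks and H4-C5 forms, a transfer from carbon to carbon. O6-H6 breaks and H6-O9 forms, a transfer from oxygen to oxygen. C4-O6 rises to a double bond, and C5-O9 drops to a single bond. The products are the ketone `COC(OC)[C:4](C)=[O:6]`, whose C4 has ceased to be a stereocentre, and ethanol `C[CH2:5][OH:9]`, whose C5 now bears two hydrogens.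

Both barriers count from the separated molecules, at B3LYP-D3(BJ)/def2-SVP in the gas phase, with geometries and harmonic frequencies of that level; in this class two molecules meet at the saddle point. To the electronic barrier is added the change in zero-point energy, the energy that a molecule's vibrations keep even at absolute zero. This step's barrier: 18.7 kcal/mol in electronic energy, 16.1 kcal/mol with zero-point energy; the correction is -2.6 kcal/mol. Counted over 131 of the class's steps, the correction has a median of -2.4 kcal/mol; the middle four fifths reach from -2.9 kcal/mol to -2.0 kcal/mol; the step told here lies inside that range. For a further step of the class: its electronic barrier less 2.4 kcal/mol, margin 0.5 kcal/mol: enough in at least four of five counted steps. Here: 16.3 kcal/mol with the median correction, 16.1 kcal/mol by the calculation: 0.2 kcal/mol apart, inside the margin. B3LYP-D3(BJ)/def2-SVP puts this step's electronic barrier too low: on the same geometries ωB97M-V/def2-TZVP gives 28.1 kcal/mol.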